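In `C[C:9](=[O:5])[C:1](C(F)(F)F)=[C:3]=[O:6].[CH:2]#[CH:10]>>C[c:9]1[o:5][cH:2][cH:10][c:3](=[O:6])[c:1]1C(F)(F)F`, a methyl group sits on C9 and a trifluoromethyl group on C1, and C1 stands between the carbonyl carbon C9 and the ketene carbon C3. The step drawn here, read from left to right, is a [4+2] cycloaddition of an alpha-oxoketene with an alkyne to a 4H-pyran-4-one. The left side holds two molecules. The first, `C[C:9](=[O:5])[C:1](=[C:3]=[O:6])C(F)(F)F`, is the alpha-oxoketene: O5 is the oxygen of a ketone carbonyl at C9, and C3 is the central carbon of the ketene unit, doubly bonded to both C1 and O6. The second, `[CH:2]#[CH:10]`, is the alkyne, with C2 and C10 joined by a triple bond and each carrying one hydrogen. The right side holds one molecule, `C[c:9]1[o:5][cH:2][cH:10][c:3](=[O:6])[c:1]1C(F)(F)F`, a six-membered ring with one ring oxygen. Two bonds are new on the product side: O5-C2 forms between the ketone oxygen and one alkyne carbon, and C3-C10 forms between the ketene carbon and the other alkyne carbon. No atom leaves either molecule, and no bond is gone outright. In the drawing, O5-C9 drops to a single bond, and C1-C3 drops to a single bond. C9-C1 rises to a double bond. The triple bond C2-C10 becomes a double bond. The geometries come from B3LYP-D3(BJ)/def2-SVP and stay the same at both levels; the energies are electronic, in the gas phase; each reaction energy is taken between the separate, relaxed molecules of the two sides. This step's reaction energy reads -58.6 kcal/mol at B3LYP/def2-SVP and -63.4 kcal/mol at B3LYP-D3(BJ)/def2-SVP, a shift of -4.8 kcal/mol. Among the 277 steps counted for this class, the median shift is -6.0 kcal/mol, with eight of ten between -7.2 kcal/mol and -4.8 kcal/mol; this step is among those counted and lies at the upper end of that span. With a further step of this class in hand, the reaction energy at B3LYP-D3(BJ)/def2-SVP is estimated as the one at B3LYP/def2-SVP less 6.0 kcal/mol, with a margin of 1.2 kcal/mol (how far the span above reaches from its median); the margin is on the shift between the two levels alone, not on how accurate either level is. This step by the rule: -58.6 kcal/mol less 6.0 kcal/mol comes to -64.6 kcal/mol; the value computed at B3LYP-D3(BJ)/def2-SVP is -63.4 kcal/mol, 1.2 kcal/mol away, inside the margin. This step's reaction energy is better taken from ωB97M-V/def2-TZVP, which on the same geometries gives -56.4 kcal/mol.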